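`[CH2:1]=[S+:8][O-:2].CN(C)C(=O)C[C:7]#[CH:3]`

Start with the ring of five atoms in which the bonds change, C1, S8, O2, C3 and C7, and here is the step as drawn: `[CH2:1]=[S+:8][O-:2].CN(C)C(=O)C[C:7]#[CH:3]>>CN(C)C(=O)C[C:7]1=[CH:3][O:2][S:8][CH2:1]1`. The step drawn here, read from left to right, is a 1,3-dipolar cycloaddition of a sulfine (a thiocarbonyl oxide) to an alkyne.

Read the structures with me. The sulfine brings the chain C1, S8, O2, with a formal positive charge on S8 and a formal negative charge on O2. The alkyne brings C7 and C3, and C7 carries the methylene that leads to the dimethylamide group. Two bonds form: C1-C7 and O2-C3. C1-S8 drops to a single bond. The product ring holds one sulfur, one oxygen and three carbons, with a double bond between C7 and C3.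

Now the questions. How high is the saddle point above the two starting molecules? Is that height one number, or does it change with the kind of energy you quote? And where does the step end up?

Before any number, fix the terms: here the level is ωB97M-V/def2-TZVP//B3LYP-D3(BJ)/def2-SVP in the gas phase, energies are told in electronic energy and a barrier is measured from the separated molecules, save where something else is named. The step faces a barrier of 21.7 kcal/mol above the separated molecules, in electronic energy at ωB97M-V/def2-TZVP//B3LYP-D3(BJ)/def2-SVP in the gas phase.

Now walk up the ladder of energies. What does zero-point energy do? The barrier, counted from the separated molecules, rises by 1.7 kcal/mol when electronic energy with zero-point energy takes the place of electronic energy at B3LYP-D3(BJ)/def2-SVP in the gas phase. The step then shows a barrier of 23.4 kcal/mol above the separated molecules, in electronic energy with zero-point energy at ωB97M-V/def2-TZVP//B3LYP-D3(BJ)/def2-SVP in the gas phase.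

The enthalpy of activation is the heat content of the transition state minus that of the separated reactants, which adds the zero-point, thermal and pressure-volume terms to the electronic energy. For this step you have a barrier of 22.7 kcal/mol above the separated molecules, in enthalpy at ωB97M-V/def2-TZVP//B3LYP-D3(BJ)/def2-SVP in the gas phase. And beside the bare figure? The barrier, counted from the separated molecules, moves by 1.0 kcal/mol when enthalpy takes the place of electronic energy at B3LYP-D3(BJ)/def2-SVP in the gas phase: the two values count as about the same.

What happens in free energy? The harmonic treatment leaves you with a barrier of 35.9 kcal/mol above the separated molecules, in free energy (harmonic, 1 atm) at ωB97M-V/def2-TZVP//B3LYP-D3(BJ)/def2-SVP in the gas phase. The barrier, counted from the separated molecules, rises by 14.2 kcal/mol when free energy (harmonic, 1 atm) takes the place of electronic energy at B3LYP-D3(BJ)/def2-SVP in the gas phase.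

And the low modes? With Grimme's treatment you have a barrier of 36.4 kcal/mol above the separated molecules, in free energy (low modes after Grimme, 1 atm) at ωB97M-V/def2-TZVP//B3LYP-D3(BJ)/def2-SVP in the gas phase. The barrier, counted from the separated molecules, rises by 14.7 kcal/mol when free energy (low modes after Grimme, 1 atm) takes the place of electronic energy at B3LYP-D3(BJ)/def2-SVP in the gas phase.

Last comes the standard state. Switch it, and the harmonic treatment leaves you with a barrier of 34.0 kcal/mol above the separated molecules, in free energy (harmonic, 1 M) at ωB97M-V/def2-TZVP//B3LYP-D3(BJ)/def2-SVP in the gas phase. The barrier, counted from the separated molecules, rises by 12.3 kcal/mol when free energy (harmonic, 1 M) takes the place of electronic energy at B3LYP-D3(BJ)/def2-SVP in the gas phase. Grimme's treatment in that standard state yields a barrier of 34.5 kcal/mol above the separated molecules, in free energy (low modes after Grimme, 1 M) at ωB97M-V/def2-TZVP//B3LYP-D3(BJ)/def2-SVP in the gas phase. The barrier, counted from the separated molecules, rises by 12.8 kcal/mol when free energy (low modes after Grimme, 1 M) takes the place of electronic energy at B3LYP-D3(BJ)/def2-SVP in the gas phase.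

Where does the step lead? The step has a reaction energy that comes to -46.5 kcal/mol between the minima at the two ends of the path, in electronic energy at ωB97M-V/def2-TZVP//B3LYP-D3(BJ)/def2-SVP in the gas phase. The calculation also finds a reaction energy that comes to -57.8 kcal/mol between the minima at the two ends of the path, in electronic energy at B3LYP-D3(BJ)/def2-SVP in the gas phase.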